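Start with what the drawing shows, and claim nothing beyond it. The 2-furyl member is `FC(F)(F)[C:1]1=[C:5](c2ccco2)[C@H:4]2CC[C@@H:9]1[C:2]2=[O:3]`. C2 is a carbonyl carbon, double-bonded to O3, and it forms a one-atom bridge between C4 and C9. C4 carries C5, C9 carries C1, and a ring double bond joins C1 and C5. The trifluoromethyl group stands on C1. The group that varies stands on C5: 2-furyl here, 3-fluorophenyl in the other member, `O=C1[C@H]2CC[C@@H]1C(c1cccc(F)c1)=C2C(F)(F)F`.

The step as drawn is `FC(F)(F)[C:1]1=[C:5](c2ccco2)[C@H:4]2CC[C@@H:9]1[C:2]2=[O:3]>>[O+:3]#[C-:2].FC(F)(F)[C:1]1=[CH:9]CC[CH:4]=[C:5]1c1ccco1`. C4-C2 and C9-C2 break, and carbon monoxide leaves the ring. The varied group sits on neither of the atoms of these bonds. Its carbon, C5, is bonded to C4, an atom that loses a bond, and C9 is reached from C5 through C1.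

A drawing says nothing about the size of any effect, so what has to be known? Does the exchange on C5 alter the barrier at all? Does C4-C2, beside the group, stand apart from C9-C2 at the transition state? Does the step end somewhere else?

Energies need a convention: unless something else is named, barriers are counted from the reactant at its lowest located minimum and given in electronic energy, in the gas phase, at ωB97M-V/def2-TZVP//B3LYP-D3(BJ)/def2-SVP. For the barrier itself, going from the 3-fluorophenyl member to the 2-furyl member raises the barrier in electronic energy above the reactant at its lowest located minimum at ωB97M-V/def2-TZVP//B3LYP-D3(BJ)/def2-SVP in the gas phase by 1.8 kcal/mol, from 37.8 kcal/mol to 39.6 kcal/mol.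

That number says nothing yet about the saddle point, so the bonds have to be inspected one member at a time. For progress along a bond, bond orders are Wiberg bond orders in the IAO basis, at B3LYP-D3(BJ)/def2-SVP. Start with the 2-furyl member, and with the bond beside the group. At the transition state of the 2-furyl member, C9-C2 and C4-C2 are about equally far along. In distances, C9-C2 at the transition state of the 2-furyl member, 2.14 Å, is longer than C4-C2, 2.10 Å. The same two questions go to the other member. C9-C2 and C4-C2 are about equally far along at the transition state of the 3-fluorophenyl member. Its distances are these: C4-C2 at the transition state of the 3-fluorophenyl member, 2.08 Å, is shorter than C9-C2, 2.12 Å.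

Do the two saddle points differ in these respects? The two members are about the same in the C4-C2 distance, the C9-C2 distance, the mean share of their change in bond order that the two breaking bonds have made and the synchronicity, all at the transition state. Where on the path does each one stand? The transition state is central in both members.

Where does the step end, once carbon monoxide and the ring product have separated? The reaction energy in electronic energy between the separate, relaxed molecules of the two sides at ωB97M-V/def2-TZVP//B3LYP-D3(BJ)/def2-SVP in the gas phase for the 2-furyl member, 9.6 kcal/mol, is higher than that for the 3-fluorophenyl member, 8.1 kcal/mol.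

A careful reader will also want the two barriers at the level of the geometries: the barrier in electronic energy above the reactant at its lowest located minimum at B3LYP-D3(BJ)/def2-SVP in the gas phase for the 2-furyl member, 37.4 kcal/mol, is higher than that for the 3-fluorophenyl member, 35.4 kcal/mol.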